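How high is the barrier when this amide turns over about its central bond? That is the question for today, and the drawing comes first: `n1n(-c2ccccc2)[c:5](cc1-c1ccccc1)[NH:6][C:2](=[O:1])[CH2:3]C1CCCC1`. Both geometries and energies are those of a neural network potential named OrbMol v2. Reading the drawing, I start at N6, which carries H6, the carbonyl carbon C2 and the ring carbon C5. C5 belongs to a pyrazole ring. The ring nitrogen bonded to C5 bears a phenyl group, and another phenyl group hangs from the ring carbon on the far side. On the acyl side, C2 carries O1 and the methylene carbon C3, which leads on to a cyclopentane ring. The motion is a turn about the bond from carbon to nitrogen in an N-aryl amide. The pyrazole and its phenyl groups ride along with N6, while the carbonyl and its cyclopentylmethyl tail stay on the C2 end.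

The drawing leaves several things open. Which group on N6 shares the side of O1 at each end? How do the groups sit at the top? Does C2-N6 stretch there, and does N6 keep its bonds in one plane? Do the other bonds at C2 respond?

The side of O1 is held by C5 in the form it leaves and by H6 in the form it reaches. In the form it leaves the torsion angle O1-C2-N6-H6 is about 180°, at the transition state 64°, in the form it reaches about -5°. The dihedral angle O1-C2-N6-C5 passes from about -5° through -61° at the saddle to about -175°. At the saddle point both groups on N6 lean toward O1, one on each face of the carbonyl plane. In the form it leaves C2-N6 is 1.38 Å, at the saddle point 1.46 Å, in the form it reaches 1.38 Å. In the form it leaves the angle sum at N6 is 360°, at the saddle point about 335°, in the form it reaches 359°. In the form it leaves C2-O1 is 1.21 Å, at the saddle point 1.20 Å, in the form it reaches 1.21 Å; C2-C3 moves from 1.51 Å in the form it leaves to 1.50 Å at the saddle point and to 1.51 Å in the form it reaches.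

The potential was fitted to ωB97M-V in def2-TZVPD. Now back to the opening question. Barriers count from the starting form, as gas-phase electronic energy. Turning about C2-N6 takes a climb of 15.1 kcal/mol to the saddle point. The path was followed from one initial conformer. The end minus the start is 0.7 kcal/mol, too little to call one the lower. Just one of the two paths over the top was calculated.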